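Which bonds change when this amine borane meets this ketone?

Look at what sits on the reacting atoms in `[BH3-:3][NH3+:4].C[C:6](CF)=[O:7]>>[BH2:3][NH2:4].C[C@H:6](CF)[OH:7]`. The step drawn here, read from left to right, is a transfer of two hydrogens from an amine borane to a carbonyl group. B3 and N4 are bonded to each other, and each carries three hydrogens: H3 is one of those on B3, H4 one of those on N4. B3 bears a formal negative charge, N4 a formal positive one. The carbonyl carbon C6 carries a methyl group and a fluoromethyl group, and O7 is its double-bonded partner. H3 passes from B3 to C6: B3-H3 breaks and H3-C6 forms. H4 passes from N4 to O7: H4-N4 breaks and H4-O7 forms. C6-O7 drops to a single bond, and O7 ends as a hydroxyl group. C6 is drawn as a stereocentre in the alcohol, and the boron-nitrogen product is drawn with no formal charges.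

Nothing was optimised in a solvent model: the gas-phase geometries are kept, and the energy in such a model is computed on them as they are; the zero of every barrier is the separated molecules; barriers are told in electronic energy, at B3LYP-D3(BJ)/def2-SVP. The barrier of this step is 8.7 kcal/mol in a conductor-like polarizable continuum model of acetonitrile, 10.2 kcal/mol in the SMD (solvation model based on density) continuum model of acetonitrile, a shift of +1.5 kcal/mol with the change of model. In the class as counted, 292 steps, this change of model moves the barrier by +1.4 kcal/mol in the median; +1.1 kcal/mol to +1.6 kcal/mol covers eight of ten steps; this step belongs to those counted and lies within that span. As for a further step of this class, the barrier in the SMD model of acetonitrile is estimated as the one in the conductor-like model of acetonitrile plus 1.4 kcal/mol, plus or minus 0.3 kcal/mol, the span's greatest distance from the median; what the margin covers is the shift's spread among the counted steps, not a model's error. On the present step 8.7 kcal/mol plus 1.4 kcal/mol comes out at 10.1 kcal/mol; the calculation in the SMD model of acetonitrile gives 10.2 kcal/mol; the gap, 0.1 kcal/mol, lies inside the margin; had nothing been added, 1.5 kcal/mol would lie between the two.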